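I start with the drawing. The step as drawn: `O=[N+]([O-])c1cccc([C@H:4]([CH:5]=[CH2:9])[O:8][C:6](C(F)(F)F)=[NH:2])c1>>O=[N+]([O-])c1cccc(/[CH:4]=[CH:5]\[CH2:9][NH:2][C:6](C(F)(F)F)=[O:8])c1`. C4 carries three things that matter to me: the benzene ring with its nitro group in the meta position, the vinyl group made of C5 and C9, and O8. O8 links C4 to C6. C6 bears the trifluoromethyl group and has a double bond to N2. N2 holds one hydrogen. C9 is the methylene end of the vinyl group.

Now I compare the two sides. N2-C9 forms. O8-C4 breaks. C6-O8 rises to a double bond. N2-C6 drops to a single bond. C4-C5 rises to a double bond. C5-C9 drops to a single bond. I trace the atoms in order: N2, C6, O8, C4, C5, C9, and back to N2. That makes a ring of six atoms. The step drawn here, read from left to right, is a [3,3]-sigmatropic rearrangement of an allylic imidate to an amide (the Overman type). In the calculation, the saddle point has these atoms in a chair.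

Three things are open for me. How high is the saddle point above the reactant? How much does that height depend on the method applied to the same geometries? Where does the step end in energy?

The height comes first, and it needs a convention. Here the level is ωB97M-V/def2-TZVP//B3LYP-D3(BJ)/def2-SVP in the gas phase, energies are told in electronic energy and a barrier is measured from the reactant at its lowest located minimum, save where something else is named. The calculation gives the step a barrier of 36.2 kcal/mol at ωB97M-V/def2-TZVP//B3LYP-D3(BJ)/def2-SVP in the gas phase, in electronic energy, above the reactant at its lowest located minimum.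

Now I hold the geometries fixed and turn to the other methods. The barrier in electronic energy above the reactant at its lowest located minimum in the gas phase, always with the saddle point and the minima on both sides as optimised at B3LYP-D3(BJ)/def2-SVP, comes to 29.7 kcal/mol at B3LYP-D3(BJ)/def2-SVP, 37.8 kcal/mol at M06-2X/6-31G(d), 37.9 kcal/mol at M06-2X/def2-TZVP, 33.4 kcal/mol at PBE0-D3(BJ)/def2-TZVP and 36.2 kcal/mol at ωB97M-V/def2-TZVP. I want each shift against the level that made the geometries, one at a time. Going from B3LYP-D3(BJ)/def2-SVP to M06-2X/6-31G(d)//B3LYP-D3(BJ)/def2-SVP, in electronic energy in the gas phase, raises the barrier, counted from the reactant at its lowest located minimum, by 8.1 kcal/mol. I take the next one. Going from B3LYP-D3(BJ)/def2-SVP to M06-2X/def2-TZVP//B3LYP-D3(BJ)/def2-SVP, in electronic energy in the gas phase, raises the barrier, counted from the reactant at its lowest located minimum, by 8.2 kcal/mol. One remains. Going from B3LYP-D3(BJ)/def2-SVP to PBE0-D3(BJ)/def2-TZVP//B3LYP-D3(BJ)/def2-SVP, in electronic energy in the gas phase, raises the barrier, counted from the reactant at its lowest located minimum, by 3.7 kcal/mol.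

I move on to the end of the path. In the product, N2 is bonded to C9 and C6, O8 is the carbonyl oxygen on C6, and the benzene ring stands on the alkene carbon C4. The step shows a -23.2 kcal/mol reaction energy at B3LYP-D3(BJ)/def2-SVP in the gas phase, in electronic energy, between the minima at the two ends of the path. It has a -18.2 kcal/mol reaction energy at ωB97M-V/def2-TZVP//B3LYP-D3(BJ)/def2-SVP in the gas phase, in electronic energy, between the minima at the two ends of the path.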